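I have one pair of starting molecules and two ways to join them. The first molecule is `CC[N+:3](=[CH2:2])[O-:9]`. C2 is doubly bonded to N3, which carries a positive formal charge and an ethyl group, and O9 sits on that same nitrogen with a negative formal charge. The second molecule is `Fc1cccc([C:5]#[CH:8])c1`. C5 and C8 share a triple bond, C5 carries the fluorophenyl ring, and C8 carries a hydrogen.

The reacting ends of the first molecule are C2 and O9. The reacting ends of the second are C5 and C8. That leaves exactly two pairings, and I write each one down. On the substituted carbon at oxygen path, drawn as `CC[N+:3](=[CH2:2])[O-:9].Fc1cccc([C:5]#[CH:8])c1>>CC[N:3]1[CH2:2][CH:8]=[C:5](c2cccc(F)c2)[O:9]1`, C2-C8 forms and O9-C5 forms. On the substituted carbon at carbon path, drawn as `CC[N+:3](=[CH2:2])[O-:9].Fc1cccc([C:5]#[CH:8])c1>>CC[N:3]1[CH2:2][C:5](c2cccc(F)c2)=[CH:8][O:9]1`, C2-C5 forms and O9-C8 forms.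

Now I walk round each product. On the first path the ring reads N3, C2, C8, C5, O9, and back to N3. On the second it reads N3, C2, C5, C8, O9, and back to N3. Each is a ring of five atoms. The fluorophenyl ring stands on the carbon next to O9 in the first product and on the carbon next to C2 in the second. Both paths share the rest of the drawn change. C2-N3 drops to a single bond, the formal charges on N3 and O9 are gone, and C5 and C8 end up joined by a double bond. The ethyl group stays on N3 throughout.

The open questions are clear to me now. Which pairing has the lower barrier, and by how much? How evenly do the new bonds grow on each path? Do the two products differ in energy?

I start at the saddle points. The charges are IAO charges and the bond orders are of Wiberg's kind, in the IAO basis, at B3LYP-D3(BJ)/def2-SVP. Where do they stand along the way? The transition state is early in both paths.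

I take the substituted carbon at oxygen path now and look at the two carbons of the old triple bond. Its saddle point carries a charge of -0.25 e on C8 at the transition state of the substituted carbon at oxygen path and a charge of 0.01 e on C5.

Next I turn to the substituted carbon at carbon path and take the same two atoms. Its saddle point carries a charge of -0.12 e on C8 at the transition state of the substituted carbon at carbon path and a charge of -0.10 e on C5.

Now I need the height of each saddle point. Energies are given in electronic energy at ωB97M-V/def2-TZVP//B3LYP-D3(BJ)/def2-SVP in the gas phase and a barrier is counted from the separated molecules, unless something else is named. Going from the substituted carbon at carbon path to the substituted carbon at oxygen path lowers the barrier in electronic energy above the separated molecules at ωB97M-V/def2-TZVP//B3LYP-D3(BJ)/def2-SVP in the gas phase by 1.2 kcal/mol, from 13.6 kcal/mol to 12.4 kcal/mol. As for the fork, the substituted carbon at oxygen path is favoured over the substituted carbon at carbon path, of the paths computed.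

What sets the two saddle points apart? I begin with how evenly the new bonds grow. The synchronicity at the transition state of the substituted carbon at oxygen path, 0.76, is smaller than that at the transition state of the substituted carbon at carbon path, 0.94. I check the pair on one path directly: at the transition state of the substituted carbon at carbon path, O9-C8 and C2-C5 are about equally far along.

Next comes the oxygen, the atom that meets a different carbon on each path. The charge on O9 at the transition state of the substituted carbon at carbon path, -0.41 e, is more positive than that at the transition state of the substituted carbon at oxygen path, -0.44 e.

Then I look at the progress of the new bonds overall and at the atom that is the other reacting end of the first molecule. The two paths are about the same in the mean share of their change in bond order that the two forming bonds have made and the charge on C2, all at the transition state.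

That leaves the products, my third question. The reaction energy in electronic energy between the separate, relaxed molecules of the two sides at ωB97M-V/def2-TZVP//B3LYP-D3(BJ)/def2-SVP in the gas phase on the substituted carbon at carbon path, -50.6 kcal/mol, and that on the substituted carbon at oxygen path, -51.0 kcal/mol, are about the same.

I take one more look at the two barriers: the barrier in electronic energy above the separated molecules at B3LYP-D3(BJ)/def2-SVP in the gas phase on the substituted carbon at oxygen path, 6.7 kcal/mol, is lower than that on the substituted carbon at carbon path, 8.9 kcal/mol.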